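`N#[C:5]/[C:2](N)=[C:3](/N)[C:1](=O)O`

Start with the bonds. C1-C5 forms. C1-C3 breaks. C2-C5 breaks. That is the whole list of bonds made and lost, and I commit to it.

Now the molecule, `N#[C:5]/[C:2](N)=[C:3](/N)[C:1](=O)O`. C2 carries the cyano carbon C5 and an amino group. C3 carries the carboxyl carbon C1 and the other amino group. C2 and C3 are joined by a double bond. The two carbon substituents leave their alkene carbons and join each other. That gives `N#[C:5][C:1](=O)O`, the cyano group bonded directly to the acid carbon. What remains is `N[C:2]#[C:3]N`, and the bond C3-C2 rises to a triple bond as drawn.

Which atoms take part at the saddle point? C1, C3, C2 and C5. At the saddle point the reacting atoms form a ring of four atoms.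

Next question: how high is the climb, and how much does the number depend on the level that evaluates it? I need a convention for that, and here it is: barriers are counted from the minimum at the reactant end of the path; unless something else is named they are given in electronic energy, in the gas phase, at B3LYP-D3(BJ)/def2-SVP. The geometries come from that level too; every other level is a single point on them.

On its own geometries, the calculation gives a barrier of 94.6 kcal/mol in electronic energy above the minimum at the reactant end of the path at B3LYP-D3(BJ)/def2-SVP in the gas phase. What about the two ends of the path? Between them I find a reaction energy in electronic energy between the minima at the two ends of the path at B3LYP-D3(BJ)/def2-SVP in the gas phase that comes to 54.6 kcal/mol.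

Now the next level by name. It yields a barrier of 95.4 kcal/mol in electronic energy above the minimum at the reactant end of the path at M06-2X/def2-TZVP//B3LYP-D3(BJ)/def2-SVP in the gas phase. As for the shift, in electronic energy in the gas phase, the change from B3LYP-D3(BJ)/def2-SVP to M06-2X/def2-TZVP//B3LYP-D3(BJ)/def2-SVP moves the barrier, counted from the minimum at the reactant end of the path, by 0.9 kcal/mol, which counts as about the same. For the products, this level returns a reaction energy in electronic energy between the minima at the two ends of the path at M06-2X/def2-TZVP//B3LYP-D3(BJ)/def2-SVP in the gas phase that comes to 52.4 kcal/mol.

One level is left. Its single points come out as a barrier of 92.3 kcal/mol in electronic energy above the minimum at the reactant end of the path at ωB97M-V/def2-TZVP//B3LYP-D3(BJ)/def2-SVP in the gas phase. The ends of the path are separated by a reaction energy in electronic energy between the minima at the two ends of the path at ωB97M-V/def2-TZVP//B3LYP-D3(BJ)/def2-SVP in the gas phase that comes to 54.1 kcal/mol. And the shift: in electronic energy in the gas phase, the change from B3LYP-D3(BJ)/def2-SVP to ωB97M-V/def2-TZVP//B3LYP-D3(BJ)/def2-SVP lowers the barrier, counted from the minimum at the reactant end of the path, by 2.3 kcal/mol.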